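The forecaster thought at once of a fragmentation through a small ring of reacting atoms. What do the drawn structures say for themselves? The reactant is `[H]/N=[C:1](/C)[CH:9](N)[CH3:3]`, and the whole step reads `[H]/N=[C:1](/C)[CH:9](N)[CH3:3]>>N[CH:9]=[CH2:3].[H]/N=[CH:1]/C`. C9 carries an amino group and is bonded to both C1 and C3. C1-H3 forms, C3-H3 breaks and C9-C1 breaks. The products are `C=CN` and `[H]/N=C/C`, two molecules from one.

How high a barrier would one put on this? The forecaster reasoned that eliminations of this four-centre kind are electronically unfavourable and should come with very high barriers. It reasoned that two features of this molecule should bring the value down. The amino group on C9 was expected to lend its lone pair as C9-C1 breaks heterolytically. C1 would then take on the character of a carbanion with an in-plane lone pair, and that lone pair was expected to accept H3 as a proton. The forecaster concluded that this polarisation should place the barrier below that of a plain hydrocarbon.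

What should the geometry be? The forecaster expected C9-C1 to be strongly stretched at the transition state. H3 was expected to lie between C3 and C1, and the forming C1-H3 bond should still be clearly longer than a finished bond of its kind. The forecaster judged the transition state to be late, and it reasoned so because the carbon-carbon bond should be largely broken and the reaction should cost energy.

The RGD1 data set reports no path followed from this saddle point at a DFT level; it assigned the saddle point to this reaction with a trained classifier. The saddle point and the energies are the set's: electronic energies at B3LYP-D3/TZVP in the gas phase, each side as the set optimised it, each molecule on its own. Ours, at B3LYP-D3(BJ)/def2-SVP on the set's geometries, are the bond orders (Wiberg, IAO basis) and the IAO charges.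

What has to be known before anything else is where H3 sits in the ring of four reacting atoms. The optimised saddle point has C1-H3 at 1.21 Å at the transition state and C3-H3 at 1.70 Å. On the forming bond, the forecast of 1.45 Å for C1-H3 was 0.24 Å too long. The bond orders tell of the same pair of bonds: the analysis assigns a bond order of 0.69 for C1-H3 and a bond order of 0.23 for C3-H3.

The next question is the distance between the two carbon atoms that part. In the same structure one finds C9-C1 at 1.73 Å, with a bond order of 0.69 for C9-C1. The forecast of 2.20 Å for C9-C1 was 0.47 Å too long.

How far has each bond come, counted as a share of its own change? For the two bonds to hydrogen, C1-H3 stands at 74% of its change in bond order, and C3-H3 stands at 76% of its change in bond order. For the carbon-carbon bond, C9-C1 stands at 29% of its change in bond order. At the transition state, C1-H3 is further along than C9-C1. Over the whole set, the three forming and breaking bonds have made 60% of their change in bond order on average at the transition state. As to the character of the saddle point, the blind forecast that the transition state would be late does not hold: this is a central transition state.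

Only the energies remain to be asked for. What does the fragmentation cost between the two sides? The calculation gives a reaction energy that comes to 21.2 kcal/mol. For the back reaction there is a reverse barrier of 67.9 kcal/mol above the separate products. In the forward direction the saddle point stands for an 89.1 kcal/mol barrier above the reactant. Here the blind forecast of 86.0 kcal/mol for the barrier was 3.1 kcal/mol too low.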